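`[H]/N=[CH:7]\[C:1](=C)/[C:6](N)=[CH:4]/C`

How does an amino group in place of hydrogen on C6 change the barrier and the transition state of the shift of C7 from C1 to C4?

In both members C7 is an imine carbon bonded to C1, C1 also carries a methylene end, and C4 carries a methyl group. C6 stands between C1 and C4, the two atoms between which C7 moves. The amino member is `[H]/N=[CH:7]\[C:1](=C)/[C:6](N)=[CH:4]/C` and the hydrogen member is `[H]/N=[CH:7]\[C:1](=C)/[CH:6]=[CH:4]/C`; they differ only in the group on C6, which sits next to both ends of the shift. The step of the amino member is drawn as `[H]/N=[CH:7]\[C:1](=C)/[C:6](N)=[CH:4]/C>>[H]/N=[CH:7]\[CH:4](C)[C:6](N)=[C:1]=C`. In both members C7-C4 forms, C1-C7 breaks, C6-C4 drops to a single bond and C1-C6 rises to a double bond. At the transition state the reacting atoms form a ring of four atoms.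

The forecaster reasoned that the amino group would conjugate with the double bond between C6 and C4 and would make C4 a nucleophilic carbon. It expected positive charge to build on C6 as C4 bonds to C7. It expected the nitrogen lone pair to stabilize that charge. The forecaster thought the hydrogen member would lack this help and would rely on a less stabilized arrangement. The forecaster concluded that the amino member would have the lower barrier, and it guessed a definite size for the gap.

Barriers are counted from the minimum at the reactant end of the path; unless something else is named they are given in electronic energy, in the gas phase, at ωB97M-V/def2-TZVP//B3LYP-D3(BJ)/def2-SVP. The blind forecast that the amino member would have the lower barrier holds: the barrier in electronic energy above the minimum at the reactant end of the path at ωB97M-V/def2-TZVP//B3LYP-D3(BJ)/def2-SVP in the gas phase for the hydrogen member, 93.6 kcal/mol, is higher than that for the amino member, 78.1 kcal/mol. On the size of the gap, the blind forecast of 5.0 kcal/mol for the gap by which the amino member would lie below the other, both barriers taken in electronic energy above the minimum at the reactant end of the path at ωB97M-V/def2-TZVP//B3LYP-D3(BJ)/def2-SVP in the gas phase, came out 10.5 kcal/mol too small. With the amino group on C6, the barrier in electronic energy above the minimum at the reactant end of the path at ωB97M-V/def2-TZVP//B3LYP-D3(BJ)/def2-SVP in the gas phase of the amino member lies 15.5 kcal/mol below that of the hydrogen member.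

Now the two transition states, bond by bond. By bond order is meant the Wiberg bond order in the IAO basis, at B3LYP-D3(BJ)/def2-SVP. The amino group stands next to C4, and the bond to ask about now is C7-C4. The share of its change in bond order that C7-C4 has made at the transition state of the amino member, 57%, is larger than that at the transition state of the hydrogen member, 34%. Then comes the breaking bond, C1-C7. The share of its change in bond order that C1-C7 has made at the transition state of the hydrogen member, 69%, is larger than that at the transition state of the amino member, 52%. At the transition state of the hydrogen member, C1-C7 is further along than C7-C4.

How evenly do the two bonds change? The synchronicity at the transition state of the hydrogen member, 0.66, is smaller than that at the transition state of the amino member, 0.95. How far has the step come as a whole? The mean share of their change in bond order that the two forming and breaking bonds have made at the transition state of the hydrogen member, 52%, and that at the transition state of the amino member, 55%, are about the same, and the transition state is central in both members. Where does the step end? The reaction energy in electronic energy between the minima at the two ends of the path at ωB97M-V/def2-TZVP//B3LYP-D3(BJ)/def2-SVP in the gas phase for the hydrogen member, 14.8 kcal/mol, and that for the amino member, 15.7 kcal/mol, are about the same.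

Which share of bond change goes along with the barrier in this pair?

In this pair the lower barrier in electronic energy above the minimum at the reactant end of the path at ωB97M-V/def2-TZVP//B3LYP-D3(BJ)/def2-SVP in the gas phase goes with the larger share of its change in bond order that C7-C4 has made at the transition state.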